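`COC(=O)O[C:9]1=[C:6](OC)[CH2:4][O:1][C:3](=O)[CH2:7]1>>COC(=O)O[C:9]([C:6](OC)=[CH2:4])=[CH2:7].O=[C:3]=[O:1]`

`CO[C:6]1=[C:9](O[Si](C)(C)C)[CH2:7][C:3](=O)[O:1][CH2:4]1>>CO[C:6]([C:9](O[Si](C)(C)C)=[CH2:7])=[CH2:4].O=[C:3]=[O:1]`

Each of the two reactions drawn here, read from left to right, is a retro-hetero-Diels-Alder loss of carbon dioxide from a 3,6-dihydro-2-pyranone to a diene.

The methoxycarbonyloxy member and the trimethylsiloxy member share the same six-membered ring of five carbons and one oxygen. In both, O1 is bonded to C3, which carries a carbonyl oxygen, and to the methylene carbon C4. The methylene carbon C7 links C3 to C9, C9 and C6 share the ring double bond, and C6 carries a methoxy group and closes the ring through C4. The same changes occur in both reactions. C7-C3 and C4-O1 break, and no bond forms between atoms that were apart. C7-C9 rises to a double bond, C6-C4 rises to a double bond, O1-C3 rises to a double bond, and C9-C6 drops to a single bond. The one group that is changed sits on C9: a methoxycarbonyloxy group in the methoxycarbonyloxy member, a trimethylsiloxy group in the trimethylsiloxy member. Neither drawn breaking bond ends at C9; the atom stands next to C7, an end of C7-C3, and its own two ring bonds change in order. Each reaction gives carbon dioxide, built from C3, O1 and the carbonyl oxygen, and an open-chain diene with methylene ends at C7 and C4, the methoxy group on C6 and the varied group on C9.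

Which barrier is the lower is said only for gaps over 1.0 kcal/mol; both members' barriers are counted from the reactant at its lowest located minimum; the kind of energy and the medium stay the same throughout: electronic energy, in the gas phase; no structure is optimised anew for either level: the geometries are those of B3LYP-D3(BJ)/def2-SVP.

The methoxycarbonyloxy member's barrier stands at 42.4 kcal/mol and the trimethylsiloxy member's at 32.3 kcal/mol at B3LYP/def2-SVP; the gap is 10.1 kcal/mol, and the lower barrier is the trimethylsiloxy member's.

At B3LYP-D3(BJ)/def2-SVP the calculation gives 40.9 kcal/mol for the methoxycarbonyloxy member and 30.8 kcal/mol for the trimethylsiloxy member; the trimethylsiloxy member's is the lower by 10.1 kcal/mol.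

The barriers move by -1.5 kcal/mol for the methoxycarbonyloxy member and by -1.5 kcal/mol for the trimethylsiloxy member between B3LYP/def2-SVP and B3LYP-D3(BJ)/def2-SVP; the gap, the trimethylsiloxy member's barrier less the methoxycarbonyloxy member's, stays at -10.1 kcal/mol: unchanged to the tenth.

For the 387 pairs counted in this class, which 306 reactions make up, a barrier's move has a median size of 0.9 kcal/mol, a gap's move one of 0.4 kcal/mol, and eight of ten gaps move by no more than 1.0 kcal/mol; where the gap is called at B3LYP/def2-SVP, in 253 pairs, the order holds at B3LYP-D3(BJ)/def2-SVP in 236, turns in none and is too close to call in 17; this pair is among those counted.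

If a further pair of this class is in question, take the gap at B3LYP/def2-SVP as the estimate of the gap at B3LYP-D3(BJ)/def2-SVP, usually to within 1.0 kcal/mol; a single barrier is another matter: its median move, 0.9 kcal/mol, is at least twice the gap's, 0.4 kcal/mol; what is counted is what the change of level does to a pair's gap, not the error of either level.

Here the gap moves by 0.0 kcal/mol, which is within the allowance of 1.0 kcal/mol; the trimethylsiloxy member has the lower barrier at B3LYP/def2-SVP and at B3LYP-D3(BJ)/def2-SVP alike: the order holds.

How often such an estimate holds was counted on some computed cases of the class; for further cases it may hold less often.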